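`COC[NH2+:9][BH3-:8].CC(=O)OC[CH:4]=[O:1]`

N9 is the nitrogen of the first molecule. It carries a methoxymethyl group, two hydrogens, one of them named H9, and B8, and it has a formal plus charge. B8 carries three hydrogens, one of them named H8, and a formal minus charge. The second molecule has its reacting atoms at the aldehyde end: C4 holds one hydrogen and is double-bonded to O1, and next to C4 stands a methylene group whose oxygen belongs to an acetate ester. That ester group lies outside the bonds that change, and so does the methoxy oxygen on the far side of N9. The reaction as drawn is `COC[NH2+:9][BH3-:8].CC(=O)OC[CH:4]=[O:1]>>COC[NH:9][BH2:8].CC(=O)OC[CH2:4][OH:1]`.

The step drawn here, read from left to right, is a transfer of two hydrogens from an amine borane to a carbonyl group.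

Two bonds form, H9-O1 and H8-C4, and two break, H9-N9 and B8-H8. The hydrogen on boron goes to carbon and the hydrogen on nitrogen goes to oxygen, so C4-O1 drops to a single bond and O1 ends as a hydroxyl oxygen. H9 and H8 start on neighbouring atoms, N9 and B8, and end on neighbouring atoms, O1 and C4. On the other side of the arrow, N9 keeps one hydrogen, B8 keeps two, and neither atom shows a formal charge. What stays open from the drawing alone is the height of the barrier and the place of the transition state on the path.

Unless something else is named, barriers are counted from the complex of the two partners and given in electronic energy, in the gas phase, at B3LYP-D3(BJ)/def2-SVP. As for bonds, the bond orders are of Wiberg's kind, in the IAO basis.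

What lengths and bond orders do H9-O1, H8-C4, H9-N9 and B8-H8 have on the climb, and what energy goes with them? Once 24% of the stretch of the path in which the bonds change lies behind, the electronic energy at B3LYP-D3(BJ)/def2-SVP in the gas phase has come to 6.9 kcal/mol above the complex of the two partners; H9-O1 measures 1.66 Å (bond order 0.10), H8-C4 measures 1.80 Å (0.14), H9-N9 measures 1.04 Å (0.79), B8-H8 measures 1.24 Å (0.81).

Where does the transition state lie? The transition state lies at 49% of the stretch of the path in which the bonds change. Judged by how far the bond changes have come, the transition state is early. The path has a single stage.

How high is that transition state? The climb comes out as a barrier of 10.1 kcal/mol at B3LYP-D3(BJ)/def2-SVP in the gas phase, in electronic energy, above the complex of the two partners. Beside it stands a barrier of 14.5 kcal/mol at ωB97M-V/def2-TZVP//B3LYP-D3(BJ)/def2-SVP in the gas phase, in electronic energy, above the complex of the two partners.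

What lengths and bond orders do H9-O1, H8-C4, H9-N9 and B8-H8 have at the top of the climb? Once 50% of the stretch of the path in which the bonds change lies behind, the electronic energy at B3LYP-D3(BJ)/def2-SVP in the gas phase has come to 10.1 kcal/mol above the complex of the two partners; H9-O1 measures 1.40 Å (bond order 0.27), H8-C4 measures 1.31 Å (0.51), H9-N9 measures 1.14 Å (0.61), B8-H8 measures 1.41 Å (0.43). The path goes on beyond the point at 50% of that stretch: the energy there is still 36.6 kcal/mol above the minimum at the product end of the path. The step as a whole comes to a -26.5 kcal/mol reaction energy at B3LYP-D3(BJ)/def2-SVP in the gas phase, in electronic energy, between the minima at the two ends of the path.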